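`COc1ccc([C:5](=O)[O:7]/[CH:1]=[CH:9]\[C:4](C)=[O:8])cc1`

Begin with the atoms as drawn. C5 is the carbonyl carbon of an acyl group that carries a methoxy-substituted benzene ring, and it is bonded to O7. O7 sits on C1, a carbon with one hydrogen, and C1 is double-bonded to C9, which also has one hydrogen. C9 is joined to C4, which carries a methyl group and the ketone oxygen O8.

The reaction as drawn is `COc1ccc([C:5](=O)[O:7]/[CH:1]=[CH:9]\[C:4](C)=[O:8])cc1>>COc1ccc([C:5](=O)[O:8]/[C:4](C)=[CH:9]\[CH:1]=[O:7])cc1`.

Which bonds change? The new bond O8-C5 forms and O7-C5 breaks. In the same step, C4-C9 and C1-O7 each rise to a double bond, while O8-C4 and C9-C1 each drop to a single bond. As drawn, from left to right, this step is a 1,5-shift of an acyl group between the two oxygens of an enol ester of a 1,3-dicarbonyl compound.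

Where do the structures come from? The saddle point and the minima on both sides were optimised at B3LYP-D3(BJ)/def2-SVP, and every other level here is a single point on those geometries.

How far does the barrier differ from one level to the next? Barriers are counted from the reactant at its lowest located minimum; unless something else is named they are given in electronic energy, in the gas phase, at B3LYP-D3(BJ)/def2-SVP. Take the levels one functional after another, and within each one basis set after another. In electronic energy in the gas phase, the change from B3LYP-D3(BJ)/def2-SVP to B3LYP-D3(BJ)/6-31G(d)//B3LYP-D3(BJ)/def2-SVP moves the barrier, counted from the reactant at its lowest located minimum, by 0.4 kcal/mol, which counts as about the same. Next, in electronic energy in the gas phase, the change from B3LYP-D3(BJ)/def2-SVP to B3LYP-D3(BJ)/def2-TZVP//B3LYP-D3(BJ)/def2-SVP moves the barrier, counted from the reactant at its lowest located minimum, by 0.1 kcal/mol, which counts as about the same. The second functional comes now: in electronic energy in the gas phase, the change from B3LYP-D3(BJ)/def2-SVP to M06-2X/6-311+G(d,p)//B3LYP-D3(BJ)/def2-SVP raises the barrier, counted from the reactant at its lowest located minimum, by 3.5 kcal/mol. With its other basis set, in electronic energy in the gas phase, the change from B3LYP-D3(BJ)/def2-SVP to M06-2X/def2-TZVP//B3LYP-D3(BJ)/def2-SVP raises the barrier, counted from the reactant at its lowest located minimum, by 4.2 kcal/mol.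

How high, then, is the barrier itself at each level? Keeping the structures of the saddle point and of the minima on both sides as B3LYP-D3(BJ)/def2-SVP gave them, the barrier in electronic energy above the reactant at its lowest located minimum in the gas phase is 20.4 kcal/mol at B3LYP-D3(BJ)/def2-SVP, 20.0 kcal/mol at B3LYP-D3(BJ)/6-31G(d), 20.3 kcal/mol at B3LYP-D3(BJ)/def2-TZVP, 23.9 kcal/mol at M06-2X/6-311+G(d,p) and 24.6 kcal/mol at M06-2X/def2-TZVP.

What separates the two sides of the step, the drawn product and the drawn reactant? The calculation arrives at a reaction energy of 3.6 kcal/mol in electronic energy between the separate, relaxed molecules of the two sides at B3LYP-D3(BJ)/def2-SVP in the gas phase. The next values are a reaction energy of 3.9 kcal/mol in electronic energy between the separate, relaxed molecules of the two sides at B3LYP-D3(BJ)/6-31G(d)//B3LYP-D3(BJ)/def2-SVP in the gas phase and a reaction energy of 4.9 kcal/mol in electronic energy between the separate, relaxed molecules of the two sides at B3LYP-D3(BJ)/def2-TZVP//B3LYP-D3(BJ)/def2-SVP in the gas phase. Then come a reaction energy of 5.1 kcal/mol in electronic energy between the separate, relaxed molecules of the two sides at M06-2X/6-311+G(d,p)//B3LYP-D3(BJ)/def2-SVP in the gas phase and a reaction energy of 5.4 kcal/mol in electronic energy between the separate, relaxed molecules of the two sides at M06-2X/def2-TZVP//B3LYP-D3(BJ)/def2-SVP in the gas phase.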